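The bonds to make and break stand on this drawing: `C[BH-:3](C)[O+:4]=[CH:6]Cc1ccco1>>C[B:3](C)[O:4][CH2:6]Cc1ccco1`. H3-C6 forms and B3-H3 breaks, which carries H3 from boron to carbon, and in the same step C6-O4 drops to a single bond. The starting material is one molecule, a Lewis adduct of dimethylborane and an aldehyde, held together by the bond between B3 and O4. B3 carries the formal negative charge and bears two methyl groups, H3 and O4. O4 carries the formal positive charge and is double-bonded to C6. C6 is the aldehyde carbon, and it bears one hydrogen of its own and a methylene group. That methylene group leads on to a furan. The furan is a five-membered ring of four carbons and one oxygen, and the methylene group stands on a ring carbon next to the ring oxygen. In the product, a neutral molecule, C6 bears two hydrogens, O4 has no formal charge and joins C6 to B3 through single bonds, and B3 has no formal charge and keeps three neighbours: the two methyl groups and O4.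

Of this reaction's class 44 reactions are computed by us and summarised on a card (the numbers of one class's reactions, counted together); each is, as drawn, a hydride shift from boron to carbon in the Lewis adduct of a borane and a carbonyl compound; without exception they start from the adduct of an aldehyde whose formyl group stands on a CH2 group, and borane or dimethylborane, and have their barrier counted from that adduct, not from the free reactants. The level is ωB97M-V/def2-TZVP//B3LYP-D3(BJ)/def2-SVP in the gas phase, the energies are electronic, and a barrier counts from the minimum at the reactant end of the path. The card's barriers: median 12.6 kcal/mol; eight in ten from 9.7 kcal/mol to 14.0 kcal/mol. On its own members, one left out at a time, the card's estimate errs by 1.6 kcal/mol on the mean and stays within two kcal/mol for 73% of them. For this reaction, left out of the count, the card says 12.6 kcal/mol. The calculation on this reaction itself puts the barrier at 9.4 kcal/mol. Among the card's barriers this one lies under the lower end of the span that holds eight of ten. At 3.2 kcal/mol too high, the estimate's miss is larger than the card's mean error of 1.6 kcal/mol. At the saddle point, in eight of ten of the card's reactions H3-C6 measures between 1.92 Å and 2.12 Å; the card's estimate is 2.05 Å, the calculated length 1.92 Å; in eight of ten of the card's reactions B3-H3 measures between 1.24 Å and 1.26 Å; the card's estimate is 1.25 Å, the calculated length 1.25 Å.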